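I start with the drawing. `COC(OC)[C:4]1=[CH:5][C:9](=O)[C@@H:2]1F>>COC(OC)/[C:4]([CH:5]=[C:9]=O)=[CH:2]\F` The ring on the left has four atoms: C2, C4, C5 and C9. C2 carries the fluorine and a hydrogen. C9 is the carbonyl carbon, and it is bonded directly to C2. C4 carries the dimethoxymethyl group and is bonded to C2 as well. C5 carries one hydrogen. The ring double bond joins C4 and C5.

On the right the ring is gone. C9-C2 is lost, and that is the one bond that breaks. C9-C5 rises to a double bond. C4-C2 rises to a double bond, with the fluorine still on C2. C5-C4 drops to a single bond. The dimethoxymethyl group stays on C4.

As drawn, from left to right, this step is an electrocyclic ring opening of a cyclobutenone to a vinylketene.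

I have two questions now. How high is the saddle point between these structures? How far does that number differ from level to level?

The geometries come from B3LYP-D3(BJ)/def2-SVP: the saddle point and the minima on both sides were optimised there. Every other level here is a single point on those geometries.

Energies are given in electronic energy at B3LYP-D3(BJ)/def2-SVP in the gas phase and a barrier is counted from the reactant at its lowest located minimum, unless something else is named.

I begin with the level that found the geometries. For the saddle point the calculation finds a 22.8 kcal/mol barrier in electronic energy above the reactant at its lowest located minimum at B3LYP-D3(BJ)/def2-SVP in the gas phase. For the step as a whole I note a reaction energy that comes to -5.8 kcal/mol in electronic energy between the reactant and the product, each at its lowest located minimum at B3LYP-D3(BJ)/def2-SVP in the gas phase.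

Two of the other three levels share a basis set. I take those two in a row.

Now PBE0-D3(BJ)/def2-TZVP. This single point puts the saddle point at a 24.6 kcal/mol barrier in electronic energy above the reactant at its lowest located minimum at PBE0-D3(BJ)/def2-TZVP//B3LYP-D3(BJ)/def2-SVP in the gas phase. For the whole step I note a reaction energy that comes to -1.5 kcal/mol in electronic energy between the reactant and the product, each at its lowest located minimum at PBE0-D3(BJ)/def2-TZVP//B3LYP-D3(BJ)/def2-SVP in the gas phase. With B3LYP-D3(BJ)/def2-SVP as the reference, PBE0-D3(BJ)/def2-TZVP//B3LYP-D3(BJ)/def2-SVP gives a barrier, counted from the reactant at its lowest located minimum, that is 1.8 kcal/mol higher, in electronic energy in the gas phase.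

Next comes ωB97X-D/def2-TZVP, with another functional on that basis set. I write down a 26.6 kcal/mol barrier in electronic energy above the reactant at its lowest located minimum at ωB97X-D/def2-TZVP//B3LYP-D3(BJ)/def2-SVP in the gas phase. The two ends of the step are then separated by a reaction energy that comes to -1.4 kcal/mol in electronic energy between the reactant and the product, each at its lowest located minimum at ωB97X-D/def2-TZVP//B3LYP-D3(BJ)/def2-SVP in the gas phase. With B3LYP-D3(BJ)/def2-SVP as the reference, ωB97X-D/def2-TZVP//B3LYP-D3(BJ)/def2-SVP gives a barrier, counted from the reactant at its lowest located minimum, that is 3.8 kcal/mol higher, in electronic energy in the gas phase.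

That leaves M06-2X/6-311+G(d,p), with a basis set of its own. The saddle point now stands at a 26.0 kcal/mol barrier in electronic energy above the reactant at its lowest located minimum at M06-2X/6-311+G(d,p)//B3LYP-D3(BJ)/def2-SVP in the gas phase. For the whole step I note a reaction energy that comes to -3.8 kcal/mol in electronic energy between the reactant and the product, each at its lowest located minimum at M06-2X/6-311+G(d,p)//B3LYP-D3(BJ)/def2-SVP in the gas phase. With B3LYP-D3(BJ)/def2-SVP as the reference, M06-2X/6-311+G(d,p)//B3LYP-D3(BJ)/def2-SVP gives a barrier, counted from the reactant at its lowest located minimum, that is 3.2 kcal/mol higher, in electronic energy in the gas phase.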